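Which bonds have to be made and which broken in `CC(=O)[C:8]#[N+:3][O-:5].C[C:4]#[C:2]c1ccco1>>CC(=O)[c:8]1[n:3][o:5][c:4](C)[c:2]1-c1ccco1`, and what stands on each side of this step? The step drawn here, read from left to right, is a 1,3-dipolar cycloaddition of a nitrile oxide to an alkyne. Two bonds have to be made, C8-C2 and O5-C4, and the drawing breaks none: every pair of atoms bonded on the left is still bonded on the right. C8-C2 joins the carbon end of the nitrile oxide to the alkyne carbon that bears the furan ring; O5-C4 joins the oxygen end to the alkyne carbon that bears the methyl group. The left side holds two molecules. In the nitrile oxide, C8 carries an acetyl group and is triple-bonded to N3, which carries the formal positive charge and is bonded to O5, which carries the formal negative charge. In the alkyne, C2 and C4 share the triple bond, and the furan ring is attached to C2 through the ring carbon next to the furan oxygen. The right side is one neutral molecule with a new five-membered ring, made up of C8, N3, O5, C4 and C2. C8-N3 and C2-C4, triple bonds on the left, are members of that ring, and the formal charges on N3 and O5 are gone. Reaction energies are differences between the separate, relaxed molecules of the two sides; all energies are electronic energies in the gas phase; the two levels differ in how the energy is computed, not in the structures: the geometries are those of B3LYP-D3(BJ)/def2-SVP. This step's reaction energy reads -84.5 kcal/mol at B3LYP-D3(BJ)/def2-SVP and -87.9 kcal/mol at ωB97M-V/def2-TZVP: a shift of -3.4 kcal/mol. Over 231 counted steps of this class, the shift has its median at -3.5 kcal/mol; -4.5 kcal/mol to -2.6 kcal/mol holds eight of ten; this step is among those counted and lies inside that span. As to a further step of the class, the class's rule gives that step's reaction energy at ωB97M-V/def2-TZVP as the one at B3LYP-D3(BJ)/def2-SVP less 3.5 kcal/mol, allowing 1.0 kcal/mol, as far as that span reaches from the median; that margin is on the change of level alone. This step by the rule: -84.5 kcal/mol less 3.5 kcal/mol comes to -88.0 kcal/mol; the value computed at ωB97M-V/def2-TZVP is -87.9 kcal/mol; the difference, 0.1 kcal/mol, is inside the margin.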